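What changes in this ring closure when the benzyl group on the aldehyde partner is exchanged for a methoxycarbonyloxy group?

Let us start with the drawing, here for the methoxycarbonyloxy member: `Br[C:1]([CH:8]=[CH2:5])=[CH2:6].COC(=O)OC[CH:4]=[O:2]>>COC(=O)OC[C@@H:4]1[CH2:6][C:1](Br)=[CH:8][CH2:5][O:2]1`. The diene `[CH2:5]=[CH:8][C:1](=[CH2:6])Br` is the same in both reactions. Its carbon chain runs C6, C1, C8, C5, with the bromine on C1. The aldehyde offers C4 and O2. Two bonds form, C6-C4 and C5-O2, and a ring of six atoms closes. In the same step C4-O2, C1-C6 and C5-C8 drop to single bonds and C1-C8 rises to a double bond.

Now look at what stands on C4. It carries a hydrogen and a methylene. In one member that methylene bears the benzyl group, and in the other it bears the methoxycarbonyloxy group, attached through an oxygen. The exchanged group sits on the atom next to C4, and nothing else differs.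

So there are three questions. How high is the barrier in each member? How far has each new bond come at the transition state? Where does the step end?

Take the barrier. For all the energies here, the level is ωB97M-V/def2-TZVP//B3LYP-D3(BJ)/def2-SVP in the gas phase, the energies are given in electronic energy and a barrier is counted from the separated molecules, unless something else is named. The calculation finds that from the benzyl member to the methoxycarbonyloxy member the barrier in electronic energy above the separated molecules at ωB97M-V/def2-TZVP//B3LYP-D3(BJ)/def2-SVP in the gas phase goes down by 2.9 kcal/mol, from 25.2 kcal/mol to 22.3 kcal/mol.

Next come the two transition states. In each member the reacting atoms form a ring of six atoms, with an endo shape, and the transition state is central in both members. By bond order is meant the Wiberg bond order in the IAO basis, at B3LYP-D3(BJ)/def2-SVP. The new bond at C4 is C6-C4, so we ask about that one, and then about C5-O2, the new bond at the oxygen. In the computed structures, the two members are about the same in the mean share of their change in bond order that the two forming bonds have made, the share of its change in bond order that C6-C4 has made and the share of its change in bond order that C5-O2 has made, all at the transition state.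

How evenly do the two new bonds change? Here the members part: the synchronicity at the transition state of the benzyl member, 0.91, is larger than that at the transition state of the methoxycarbonyloxy member, 0.84.

And where does the step end? The reaction energy in electronic energy between the separate, relaxed molecules of the two sides at ωB97M-V/def2-TZVP//B3LYP-D3(BJ)/def2-SVP in the gas phase for the benzyl member, -30.0 kcal/mol, and that for the methoxycarbonyloxy member, -29.7 kcal/mol, are about the same.

Finally, read at the stage where the structures were optimised, the barrier in electronic energy above the separated molecules at B3LYP-D3(BJ)/def2-SVP in the gas phase for the methoxycarbonyloxy member, 16.5 kcal/mol, is lower than that for the benzyl member, 19.3 kcal/mol.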